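`FC(F)(F)[C:5]([CH:2]=[C:10]=[O:4])=[O:8].[CH2:9]=[O:7]>>FC(F)(F)[C:5]1=[CH:2][C:10](=[O:4])[O:7][CH2:9][O:8]1`

`Clc1cccc([C:5]([CH:2]=[C:10]=[O:4])=[O:8])c1.[CH2:9]=[O:7]>>Clc1cccc([C:5]2=[CH:2][C:10](=[O:4])[O:7][CH2:9][O:8]2)c1`

The two reactions shown share their class: either one, taken from left to right as drawn, is a [4+2] cycloaddition of an alpha-oxoketene with a carbonyl compound to a 1,3-dioxin-4-one.

Both reactions take the same partner, formaldehyde, with its C9-O7 double bond, and both meet it with the same reacting chain: a ketene unit O4, C10, C2, with C2 bonded to C5, and C5 carrying the carbonyl oxygen O8. So the left-hand side of the trifluoromethyl member and of the 3-chlorophenyl member is two separate molecules. The right-hand side of each is one molecule with a six-membered ring. The ring is made up of C5, C2, C10, O7, C9 and O8. Two bonds are new on the right: O8-C9 and C10-O7. Three double bonds of the left-hand side are gone: C9-O7 drops to a single bond, O8-C5 drops to a single bond, and C2-C10 drops to a single bond. C5-C2 rises to a double bond. The one group that is changed stands on C5: a trifluoromethyl group in the trifluoromethyl member, a 3-chlorophenyl group in the 3-chlorophenyl member. C5 is an atom whose bonds change, so on each side the group sits directly on such an atom. The chlorine stands on the benzene ring, meta to the ring carbon bonded to C5, away from the atoms whose bonds change.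

Lower means further towards the negative; at 1.0 kcal/mol or less apart, two reaction energies are too close to call; neither the kind of energy nor the medium changes: each number is an electronic reaction energy in the gas phase; structures are not part of the comparison: reactants and products are those optimised at B3LYP-D3(BJ)/def2-SVP for both levels; both reaction energies are defined alike: the difference between the separate, relaxed molecules of the two sides, with the left-hand side subtracted. At B3LYP/def2-SVP, -31.4 kcal/mol is computed as the reaction energy of the trifluoromethyl member, -32.6 kcal/mol as that of the 3-chlorophenyl member: the 3-chlorophenyl member is lower in reaction energy by 1.2 kcal/mol. The trifluoromethyl member has a reaction energy of -35.2 kcal/mol at B3LYP-D3(BJ)/def2-SVP, the 3-chlorophenyl member one of -36.6 kcal/mol: the 3-chlorophenyl member is lower in reaction energy by 1.4 kcal/mol. On paper, the 3-chlorophenyl member's reaction forwards and the trifluoromethyl member's backwards add up to an exchange, whose energy is the 3-chlorophenyl member's reaction energy less the trifluoromethyl member's. On going from B3LYP/def2-SVP to B3LYP-D3(BJ)/def2-SVP the reaction energy of the trifluoromethyl member shifts by -3.8 kcal/mol, the one of the 3-chlorophenyl member by -4.0 kcal/mol; with its sign, the difference is -1.2 kcal/mol before and -1.4 kcal/mol after the change, 0.2 kcal/mol apart. In this class, where 824 pairs of 468 reactions are counted, one reaction energy shifts by 5.6 kcal/mol and a pair's difference by 0.5 kcal/mol (median sizes); in eight pairs out of ten the difference changes by 1.1 kcal/mol at most; of 568 pairs with a lower member at B3LYP/def2-SVP, that member is still the lower at B3LYP-D3(BJ)/def2-SVP in 499, the other one in 1, and the call is too close in 68; this pair was itself counted. If the pair is a new one of this class, no correction is applied: the difference at B3LYP/def2-SVP is taken over at B3LYP-D3(BJ)/def2-SVP, and eight times out of ten that misses by 1.1 kcal/mol or less; of the 568 ranked pairs the ranking survives in 499; for a single reaction energy the median shift is 5.6 kcal/mol, two times the difference's 0.5 kcal/mol or more; the counts compare one setting with the other and give no verdict on either level. Held against that rule, this pair's difference changes by 0.2 kcal/mol, within the rule's 1.1 kcal/mol; at B3LYP/def2-SVP as at B3LYP-D3(BJ)/def2-SVP, the lower reaction energy belongs to the 3-chlorophenyl member.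

How often such an estimate holds was counted on some computed cases of the class; for further cases it may hold less often.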